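`FC(F)(F)[C:8]([CH:10]=[C:7]=[O:9])=[O:4].C[C:5]#[CH:6]>>C[c:5]1[c:7](=[O:9])[cH:10][c:8](C(F)(F)F)[o:4][cH:6]1`

`C1CCC([C:8]([CH:10]=[C:7]=[O:9])=[O:4])C1.C[C:5]#[CH:6]>>C[c:5]1[c:7](=[O:9])[cH:10][c:8](C2CCCC2)[o:4][cH:6]1`

The two reactions drawn here belong to one class: read from left to right, each is a [4+2] cycloaddition of an alpha-oxoketene with an alkyne to a 4H-pyran-4-one.

Single change between the drawings: the group on C8, trifluoromethyl in the trifluoromethyl member, cyclopentyl in the cyclopentyl member. In both members, one partner is an oxoketene. C8 carries the carbonyl oxygen O4 and is joined to C10, the hydrogen-bearing end of the ketene chain C10, C7, O9. The other partner is propyne, the same molecule in both members: C5 bears the methyl group and C6 bears the hydrogen.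

Two bonds form, O4-C6 and C7-C5, and no bond breaks as drawn. O4-C8 drops to a single bond, C8-C10 rises to a double bond, C10-C7 drops to a single bond, and C6-C5 goes from triple to double.

Each product has a six-membered ring with one ring oxygen. Reading round it: O4, C6, C5, C7, C10, C8. C7 keeps O9 as the ring carbonyl, C5 keeps the methyl group, and C6 and C10 keep their hydrogens.

The changed group is on C8 at both ends of the reaction. C8 forms no new bond itself. It sits right next to O4, an atom that gains a bond, and the group is attached one atom away from that new bond.

All barriers here are electronic energies from one level, B3LYP-D3(BJ)/def2-SVP; which barrier is the lower is said only for gaps over 1.0 kcal/mol; a barrier means, for both members, the height above the separated molecules; no structure is optimised anew in the solvent model: the geometries are the gas-phase ones.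

In the gas phase the barrier is 14.6 kcal/mol for the trifluoromethyl member and 18.1 kcal/mol for the cyclopentyl member: the trifluoromethyl member has the lower barrier, by 3.5 kcal/mol.

In a conductor-like polarizable continuum model of acetonitrile, the trifluoromethyl member has a barrier of 17.6 kcal/mol and the cyclopentyl member one of 21.1 kcal/mol; the trifluoromethyl member's is the lower by 3.5 kcal/mol.

Going from the gas phase to the conductor-like model of acetonitrile, the barrier of the trifluoromethyl member moves by +3.0 kcal/mol, that of the cyclopentyl member by +3.0 kcal/mol: taken as the cyclopentyl member's barrier less the trifluoromethyl member's, the gap is +3.5 kcal/mol before the change and after, the same to the tenth.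

With 301 pairs of 218 reactions of this class counted, the median size of a barrier's move is 2.6 kcal/mol, that of a gap's move 0.4 kcal/mol; 0.7 kcal/mol or less is the move of eight gaps in ten; 196 of the pairs have a gap that is called in the gas phase: in the conductor-like model of acetonitrile the order is kept in 170 of these, turned round in 2 and too close to call in 24; the class's count takes in this pair too.

For a further pair of this class, the gap in the conductor-like model of acetonitrile is usually found within 0.7 kcal/mol of the gap in the gas phase; against a gap's 0.4 kcal/mol, a barrier's own median move is 2.6 kcal/mol: twice as much or more; none of these numbers says how accurate the continuum model is.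

This pair's own move of the gap, 0.0 kcal/mol, lies within the 0.7 kcal/mol that covers eight cases of ten; the trifluoromethyl member has the lower barrier in the gas phase and in the conductor-like model of acetonitrile alike: the order holds.

How often such an estimate holds was counted on some computed cases of the class; for further cases it may hold less often.

B3LYP-D3(BJ)/def2-SVP puts the gas-phase barriers too low: on the same geometries ωB97M-V/def2-TZVP gives 22.8 kcal/mol for the trifluoromethyl member and 25.8 kcal/mol for the cyclopentyl member.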